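The question: for `[BH3-:9][NH3+:7].COC[C:5](c1ccc(Br)cc1)=[O:2]>>[BH2:9][NH2:7].COC[C@H:5](c1ccc(Br)cc1)[OH:2]`, which bonds change between the named atoms, and how high is the barrier of the step?

In `COC[C:5](c1ccc(Br)cc1)=[O:2]` the carbonyl carbon C5 carries O2 by a double bond, with a para-bromophenyl group on one side and a methoxymethyl group on the other; the molecule is a ketone, and the methylene group next to C5 bears the ether oxygen. In `[BH3-:9][NH3+:7]` boron B9 and nitrogen N7 are joined by a single bond, with a formal negative charge on B9 and a formal positive charge on N7. Each of these two atoms carries three hydrogens, and the ones that move are called H9 on B9 and H7 on N7. The step drawn here, read from left to right, is a transfer of two hydrogens from an amine borane to a carbonyl group.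

Two bonds break and two form in the same step, and each of the four involves H9 or H7. The hydrogen H9 leaves boron for carbon: B9-H9 breaks and H9-C5 forms. The hydrogen H7 leaves nitrogen for oxygen: H7-N7 breaks and H7-O2 forms. C5-O2 drops to a single bond. The two molecules exchange hydrogens alone: no bond joins a heavy atom of one to a heavy atom of the other on either side of the arrow. The bromine on the ring, the ether oxygen and its methyl group keep their bonds as drawn.

In the alcohol `COC[C@@H:5]([OH:2])c1ccc(Br)cc1`, C5 now bears the former H9 and a hydroxyl group made of O2 and the former H7, and it is drawn with one defined configuration. In `[BH2:9][NH2:7]`, B9 and N7 each bear two hydrogens and no formal charge.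

Counted from the complex of the two partners: electronic energies, gas phase, geometries from B3LYP-D3(BJ)/def2-SVP throughout. The two molecules first bind to a complex that lies 13.3 kcal/mol below them at B3LYP-D3(BJ)/def2-SVP; from the separated molecules the saddle point stands at 1.6 kcal/mol: the barriers here count from the complex, where the climb starts. Keep basis-set superposition in mind: with a double-zeta basis, partners that sit close use each other's basis functions, so the complex and the saddle point both come out a few kcal/mol too low relative to the separated molecules. At B3LYP-D3(BJ)/def2-SVP this step's barrier is 14.9 kcal/mol, at B3LYP-D3(BJ)/def2-TZVP 15.6 kcal/mol: a move by +0.7 kcal/mol. The class's own record, 155 steps computed alike: a median move of +1.4 kcal/mol, eight of ten from +0.7 kcal/mol to +1.9 kcal/mol: this step lies at the lower edge of that span. What to allow for on a next step of this class computed alike: 0.7 kcal/mol around the barrier at B3LYP-D3(BJ)/def2-SVP with the class's median added, as in eight of ten or more of these steps. For this step too the sum came within the allowance: 16.3 kcal/mol, 0.7 kcal/mol from its barrier at B3LYP-D3(BJ)/def2-TZVP; taken as it is, the barrier at B3LYP-D3(BJ)/def2-SVP misses that at B3LYP-D3(BJ)/def2-TZVP by 0.7 kcal/mol; this step is itself among the 155 steps counted.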